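Question: how does the triazole `Cc1nn[nH]c1C` open to the diazo imine `[H]/N=C(\C)C(C)=[N+]=[N-]`, where along the path does the transition state lie, and how high is the barrier?

Begin at the reactant end, with every bond still as drawn. With labels the ring is `C[c:8]1[n:5][n:6][nH:9][c:3]1C`. It is a five-membered ring made of three nitrogen atoms and two carbon atoms. N9 carries a hydrogen and is bonded to N6 on one side and to C3 on the other. N6 is bonded to N5, N5 to C8, and C8 to C3, which closes the ring. C3 and C8 each carry a methyl group.

The product with labels is `[H]/[N:9]=[C:3](\C)[C:8](C)=[N+:5]=[N-:6]`. It is an open chain. One bond breaks, N9-N6, and no bond forms. In the drawn product N9 keeps its hydrogen and is doubly bonded to C3, C3 and C8 are joined by a single bond, and C8 bears the diazo group, in which N5 has a formal positive charge and the terminal N6 a formal negative one. The whole change is `C[c:8]1[n:5][n:6][nH:9][c:3]1C>>[H]/[N:9]=[C:3](\C)[C:8](C)=[N+:5]=[N-:6]`.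

Three things are open. How long is N9-N6, and what is its bond order, at chosen places on the way? Where does the transition state lie? How high is the climb?

Two conventions come before any number. For the energies, the level is B3LYP-D3(BJ)/def2-SVP in the gas phase and the energies are given in electronic energy, unless something else is named; a barrier is counted from the minimum at the reactant end of the path. For the bonds, the bond orders are of Wiberg's kind, in the IAO basis.

Look at the ring bond between the two nitrogen atoms at the start of the stretch. In the calculation, 1% into the stretch of the path in which the bonds change, the electronic energy at B3LYP-D3(BJ)/def2-SVP in the gas phase stands at 3.7 kcal/mol above the minimum at the reactant end of the path; N9-N6 is 1.42 Å long (bond order 1.17).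

Does the opening pass through a distinct second phase? According to the computed profile, the path has a single stage.

The next thing to ask is where the breaking bond reaches the midpoint of its change. Here N9-N6 is half changed at 40% of the stretch of the path in which the bonds change.

Where is the top of the profile? On this path the transition state lies at 67% of that stretch. As to its character, judged by how far the bond changes have come, the transition state is late.

Now look at the same pair of nitrogen atoms on the product side of the top. There, 74% into the stretch of the path in which the bonds change, the electronic energy at B3LYP-D3(BJ)/def2-SVP in the gas phase stands at 30.1 kcal/mol above the minimum at the reactant end of the path; N9-N6 is 2.31 Å long (bond order 0.26).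

What remains is the height of the climb itself. The computed path has a 30.2 kcal/mol barrier in electronic energy above the minimum at the reactant end of the path at B3LYP-D3(BJ)/def2-SVP in the gas phase. A single-point energy on the same geometries yields a 35.0 kcal/mol barrier in electronic energy above the minimum at the reactant end of the path at ωB97M-V/def2-TZVP//B3LYP-D3(BJ)/def2-SVP in the gas phase.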